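Start with the drawing and see what sits where: `COC(=O)[C:5]1=[C:9](c2ccccc2F)[CH2:2][C:1](=[O:6])[CH2:4]1>>COC(=O)[C:5]([C:9](c1ccccc1F)=[CH2:2])=[CH2:4].[C-:1]#[O+:6]`. The ketone carbon C1 carries O6 and stands between two methylene carbons, C2 and C4. C2 is joined to C9, which bears a phenyl ring with fluorine at the ortho position. C4 is joined to C5, which bears the methyl ester group. C5 and C9 share the ring double bond. The ring of the reactant has five members. Two bonds break, C2-C1 and C4-C1, and C1 leaves with O6. C2-C9 rises to a double bond, C5-C4 rises to a double bond, C1-O6 rises to a triple bond, and C9-C5 drops to a single bond. As drawn, from left to right, this step is a cheletropic loss of carbon monoxide from a cyclic ketone to a diene.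

Now, what would you expect from these structures alone? The forecaster reasoned that the step would run in one stage through one transition state. It thought that the ester group on C5 and the aryl ring on C9 would lower the barrier somewhat by conjugation, and it judged that the figure would stay close to what the parent ring would require. The forecaster expected C2-C1 to break before C4-C1 because that should give an allyl fragment with the ester group at its terminal position. The forecaster assumed a reaction close to thermoneutral, so the transition state should be central.

Let us walk along the path. What follows is electronic energy at B3LYP-D3(BJ)/def2-SVP in the gas phase wherever nothing else is named, with each barrier counted from the minimum at the reactant end of the path. By bond order is meant the Wiberg bond order in the IAO basis, by charge the IAO charge.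

Where does the transition state lie? The transition state lies at 53% of the stretch of the path in which the bonds change. Look at C2-C1 and C4-C1 at that point: 53% into the stretch of the path in which the bonds change, the electronic energy at B3LYP-D3(BJ)/def2-SVP in the gas phase stands at 55.5 kcal/mol above the minimum at the reactant end of the path; C2-C1 is 2.20 Å long (bond order 0.36), C4-C1 is 2.08 Å long (0.43).

How high is the climb? The climb comes out as a 55.5 kcal/mol barrier in electronic energy above the minimum at the reactant end of the path at B3LYP-D3(BJ)/def2-SVP in the gas phase. Beside it stands a 56.9 kcal/mol barrier in electronic energy above the minimum at the reactant end of the path at ωB97M-V/def2-TZVP//B3LYP-D3(BJ)/def2-SVP in the gas phase. On the height, the blind forecast of 48.0 kcal/mol for the barrier in electronic energy above the minimum at the reactant end of the path at B3LYP-D3(BJ)/def2-SVP in the gas phase came out 7.5 kcal/mol too low. The blind forecast that the transition state would be central holds: judged by how far the bond changes have come, the transition state is central.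

Do C2-C1 and C4-C1 change one after the other? C2-C1 reaches half of its change at 44% of the stretch of the path in which the bonds change, and C4-C1 reaches half of its change at 50% of that stretch. The blind forecast that C2-C1 would change before C4-C1 along the path has the numbers leaning its way: they put C2-C1 ahead, though not by enough on every measure for a firm call. Concerning the shape of the path, the forecast that the path would run in one stage holds: the path runs in one stage.

Keep your eye on C2-C1 and C4-C1 once more: 99% into the stretch of the path in which the bonds change, the electronic energy at B3LYP-D3(BJ)/def2-SVP in the gas phase stands at 40.7 kcal/mol above the minimum at the reactant end of the path; C2-C1 is 2.73 Å long (bond order 0.05), C4-C1 is 2.66 Å long (0.06). The point at 99% of that stretch is not the path's end: its energy stands 10.2 kcal/mol above the minimum at the product end of the path. The calculation gives a reaction energy in electronic energy between the minima at the two ends of the path at B3LYP-D3(BJ)/def2-SVP in the gas phase that comes to 30.5 kcal/mol. At this level, the reaction runs further uphill than the nearly thermoneutral one that the forecaster assumed. With the geometries unchanged, a better level, ωB97M-V/def2-TZVP, gives this step a reaction energy of +25.5 kcal/mol.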